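In `CC[C:9]1=[CH:7][C:5](=O)[C:1]1(C)C>>CC[C:9]([CH:7]=[C:5]=O)=[C:1](C)C`, two methyl groups sit on C1, directly beside the carbonyl carbon C5, an ethyl group sits on C9, and C7 carries a single hydrogen. The reactant is a four-membered ring with one double bond in the ring. Across the arrow, C1-C5 breaks, C5-C7 rises to a double bond, C9-C1 rises to a double bond and C7-C9 drops to a single bond. As drawn, from left to right, this step is an electrocyclic ring opening of a cyclobutenone to a vinylketene.

How high does the saddle point of this step stand above the reactant, and how far does that figure move with the kind of energy, the level and the medium? The level is ωB97M-V/def2-TZVP//B3LYP-D3(BJ)/def2-SVP in the gas phase and the energies are given in electronic energy, unless something else is named; a barrier is counted from the reactant at its lowest located minimum. On this convention the saddle point stands at a barrier of 31.9 kcal/mol in electronic energy above the reactant at its lowest located minimum at ωB97M-V/def2-TZVP//B3LYP-D3(BJ)/def2-SVP in the gas phase.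

What happens to this figure as the kind of energy changes? The first correction yields a barrier of 30.1 kcal/mol in electronic energy with zero-point energy above the reactant at its lowest located minimum at ωB97M-V/def2-TZVP//B3LYP-D3(BJ)/def2-SVP in the gas phase. The next correction brings a barrier of 30.2 kcal/mol in enthalpy above the reactant at its lowest located minimum at ωB97M-V/def2-TZVP//B3LYP-D3(BJ)/def2-SVP in the gas phase. The free energy of activation is the difference in Gibbs free energy between the saddle point and the reactant, the quantity that enters the rate constant of the step. The calculation arrives at a barrier of 30.1 kcal/mol in free energy (harmonic, 1 atm) above the reactant at its lowest located minimum at ωB97M-V/def2-TZVP//B3LYP-D3(BJ)/def2-SVP in the gas phase. Treating the low modes differently gives a barrier of 30.0 kcal/mol in free energy (low modes after Grimme, 1 atm) above the reactant at its lowest located minimum at ωB97M-V/def2-TZVP//B3LYP-D3(BJ)/def2-SVP in the gas phase. Changing the standard state then brings a barrier of 30.1 kcal/mol in free energy (harmonic, 1 M) above the reactant at its lowest located minimum at ωB97M-V/def2-TZVP//B3LYP-D3(BJ)/def2-SVP in the gas phase and a barrier of 30.0 kcal/mol in free energy (low modes after Grimme, 1 M) above the reactant at its lowest located minimum at ωB97M-V/def2-TZVP//B3LYP-D3(BJ)/def2-SVP in the gas phase. For the level of the geometries themselves, going from electronic energy to free energy (low modes after Grimme, 1 atm) at B3LYP-D3(BJ)/def2-SVP in the gas phase lowers the barrier, counted from the reactant at its lowest located minimum, by 1.9 kcal/mol.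

What do other levels give on the same structures? On the geometries optimised at B3LYP-D3(BJ)/def2-SVP, the saddle point's and those of the minima on both sides, the barrier in electronic energy above the reactant at its lowest located minimum in the gas phase comes to 28.6 kcal/mol at B3LYP-D3(BJ)/def2-SVP, 28.6 kcal/mol at B3LYP-D3(BJ)/6-31G(d), 27.5 kcal/mol at B3LYP-D3(BJ)/def2-TZVP and 31.9 kcal/mol at ωB97M-V/def2-TZVP. Set against B3LYP-D3(BJ)/def2-SVP, B3LYP-D3(BJ)/6-31G(d)//B3LYP-D3(BJ)/def2-SVP moves the barrier, counted from the reactant at its lowest located minimum, by 0.0 kcal/mol, which counts as about the same, both in electronic energy in the gas phase. In the same comparison, set against B3LYP-D3(BJ)/def2-SVP, B3LYP-D3(BJ)/def2-TZVP//B3LYP-D3(BJ)/def2-SVP lowers the barrier, counted from the reactant at its lowest located minimum, by 1.1 kcal/mol, both in electronic energy in the gas phase.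

Two solvents remain, each treated with two continuum models. What does a surrounding continuum do to the height of the saddle point? Going from the gas phase to a conductor-like polarizable continuum model of acetonitrile at B3LYP-D3(BJ)/def2-SVP, in electronic energy, raises the barrier, counted from the reactant at its lowest located minimum, by 1.8 kcal/mol, and going from the gas phase to the SMD (solvation model based on density) continuum model of acetonitrile at B3LYP-D3(BJ)/def2-SVP, in electronic energy, raises the barrier, counted from the reactant at its lowest located minimum, by 2.0 kcal/mol. For the second solvent, going from the gas phase to a conductor-like polarizable continuum model of toluene at B3LYP-D3(BJ)/def2-SVP, in electronic energy, moves the barrier, counted from the reactant at its lowest located minimum, by 1.0 kcal/mol, which counts as about the same, and going from the gas phase to the SMD (solvation model based on density) continuum model of toluene at B3LYP-D3(BJ)/def2-SVP, in electronic energy, raises the barrier, counted from the reactant at its lowest located minimum, by 1.2 kcal/mol.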